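Let us read the board together: `ClC(Cl)(Cl)[C:1](=[NH:4])[O:2][CH2:3]/[CH:7]=[CH:6]/c1ccncc1>>ClC(Cl)(Cl)[C:1]([NH:4][C@@H:6](c1ccncc1)[CH:7]=[CH2:3])=[O:2]`. On the left, C1 carries the trichloromethyl group, a double bond to N4 and a single bond to O2. O2 leads to the methylene carbon C3, C3 is joined to C7, and C7 and C6 make up the alkene. The pyridine ring stands on C6. We see that N4-C6 forms and O2-C3 breaks. C1-O2 rises to a double bond, N4-C1 drops to a single bond, C3-C7 rises to a double bond and C7-C6 drops to a single bond. As drawn, from left to right, this step is a [3,3]-sigmatropic rearrangement of an allylic imidate to an amide (the Overman type). At the transition state the reacting atoms form a ring of six atoms, and we have a chair.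

From these structures the forecaster expected the pyridine ring to lower the barrier somewhat through conjugation with the alkene. It expected the move of the double bond to the terminal position to raise the barrier slightly. The forecaster reasoned that the exchange of bonds should favour the product, with a carbonyl double bond and a carbon-nitrogen single bond replacing a carbon-nitrogen double bond and a carbon-oxygen single bond. It expected the amide to gain further stabilisation. It also expected the lost conjugation and the terminal alkene to give some of that back.

We fix our terms now: here the level is ωB97M-V/def2-TZVP//B3LYP-D3(BJ)/def2-SVP in the gas phase, energies are told in electronic energy and a barrier is measured from the reactant at its lowest located minimum, save where something else is named. How high is the saddle point? The calculation gives a barrier that comes to 36.1 kcal/mol above the reactant at its lowest located minimum, in electronic energy at ωB97M-V/def2-TZVP//B3LYP-D3(BJ)/def2-SVP in the gas phase. The blind forecast of 28.0 kcal/mol for the barrier in electronic energy above the reactant at its lowest located minimum at ωB97M-V/def2-TZVP//B3LYP-D3(BJ)/def2-SVP in the gas phase lies 8.1 kcal/mol under the calculated value.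

From where do we count? The minimum at the reactant end of the path is a starting point of its own, and from it we have a barrier that comes to 35.7 kcal/mol above the minimum at the reactant end of the path, in electronic energy at ωB97M-V/def2-TZVP//B3LYP-D3(BJ)/def2-SVP in the gas phase.

Now we keep the structures and ask what other levels give: on the geometries optimised at B3LYP-D3(BJ)/def2-SVP, the saddle point's and those of the minima on both sides, the barrier in electronic energy above the reactant at its lowest located minimum in the gas phase comes to 30.7 kcal/mol at B3LYP-D3(BJ)/def2-SVP, 33.8 kcal/mol at B3LYP/6-31G(d), 35.1 kcal/mol at ωB97X-D/6-311+G(d,p), 38.1 kcal/mol at ωB97X-D/def2-SVP and 36.1 kcal/mol at ωB97M-V/def2-TZVP. Take the shifts one at a time: going from B3LYP-D3(BJ)/def2-SVP to B3LYP/6-31G(d)//B3LYP-D3(BJ)/def2-SVP, in electronic energy in the gas phase, raises the barrier, counted from the reactant at its lowest located minimum, by 3.1 kcal/mol. Next on the board, going from B3LYP-D3(BJ)/def2-SVP to ωB97X-D/6-311+G(d,p)//B3LYP-D3(BJ)/def2-SVP, in electronic energy in the gas phase, raises the barrier, counted from the reactant at its lowest located minimum, by 4.4 kcal/mol. And for the third, going from B3LYP-D3(BJ)/def2-SVP to ωB97X-D/def2-SVP//B3LYP-D3(BJ)/def2-SVP, in electronic energy in the gas phase, raises the barrier, counted from the reactant at its lowest located minimum, by 7.4 kcal/mol.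

With acetonitrile, the barrier, counted from the reactant at its lowest located minimum, falls by 1.9 kcal/mol on the way from the gas phase into a conductor-like polarizable continuum model of acetonitrile, at B3LYP-D3(BJ)/def2-SVP, in electronic energy. With the second acetonitrile model, the barrier, counted from the reactant at its lowest located minimum, falls by 1.5 kcal/mol on the way from the gas phase into the SMD (solvation model based on density) continuum model of acetonitrile, at B3LYP-D3(BJ)/def2-SVP, in electronic energy. With toluene, the barrier, counted from the reactant at its lowest located minimum, moves by 1.0 kcal/mol on the way from the gas phase into a conductor-like polarizable continuum model of toluene, at B3LYP-D3(BJ)/def2-SVP, in electronic energy: the two values count as about the same. With the second toluene model, the barrier, counted from the reactant at its lowest located minimum, moves by 0.5 kcal/mol on the way from the gas phase into the SMD (solvation model based on density) continuum model of toluene, at B3LYP-D3(BJ)/def2-SVP, in electronic energy: the two values count as about the same.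

Where does the step lead? We write down a -13.9 kcal/mol reaction energy between the minima at the two ends of the path, in electronic energy at B3LYP-D3(BJ)/def2-SVP in the gas phase. We add a -12.9 kcal/mol reaction energy between the minima at the two ends of the path, in electronic energy at ωB97M-V/def2-TZVP//B3LYP-D3(BJ)/def2-SVP in the gas phase. We also have a -14.2 kcal/mol reaction energy between the reactant and the product, each at its lowest located minimum, in electronic energy at ωB97M-V/def2-TZVP//B3LYP-D3(BJ)/def2-SVP in the gas phase. The blind forecast of -15.0 kcal/mol for the reaction energy in electronic energy between the reactant and the product, each at its lowest located minimum at ωB97M-V/def2-TZVP//B3LYP-D3(BJ)/def2-SVP in the gas phase lies 0.8 kcal/mol under the calculated value and counts as a hit.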